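The forecaster in this discussion could see the structures of the reacting molecules, the bonds that change, the level, the medium and what was asked. It could see no number of the calculation: no energy, no distance and no bond order. The step as drawn is `c1(sc(c(c1C)C(c1cccc(C(F)(F)F)c1)=O)[C@]([NH+:7]1CCCC1)(OCC(F)(F)F)[O-:2])C.c1[nH:9][c:1](=[O:6])ccc1>>C(C(F)(F)F)O[C@@]([OH:2])([N:7]1CCCC1)c1c(C(c2cccc(C(F)(F)F)c2)=O)c(C)c(C)s1.c1cc[c:1]([OH:6])[n:9]c1`. The change drawn is a proton relay by way of 2-pyridone that turns a zwitterionic tetrahedral adduct into the neutral form. In the substrate the tetrahedral carbon bears O2, the trifluoroethoxy oxygen, the pyrrolidine nitrogen N7 and a thiophene ring. O2 carries a formal negative charge. N7 bears H7 and carries a formal positive charge. In the pyridone, N9 bears H9 and C1 carries O6 as a carbonyl oxygen. In the products O2 bears the former H9 and O6 bears the former H7. Two bonds form, O2-H9 and H7-O6; two break, N7-H7 and N9-H9; and O6-C1 becomes a single bond.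

The forecaster reasoned that nothing would stabilise the separated charges in the gas phase and that neutralising them should release a great deal of energy. It expected the trifluoroethoxy group to make the alkoxide somewhat less basic and the ammonium somewhat more acidic, but it judged that O2 should remain a strong base. The forecaster judged the ring formed by the relay to be comfortably large, and it expected that reaching the transition state should need little distortion. The forecaster concluded that the barrier should consist of an electronic hump, and it expected zero-point loss in the stretching modes of the two moving protons to reduce that hump further. The two proton motions were expected to be out of step. The forecaster reasoned that the alkoxide should be the main driving force, and it expected N9-H9 to be noticeably stretched at the transition state. It reasoned that O6 should begin as a weak base and should grow basic enough to pull on H7 as the pyridone gained anionic character. It expected H7-O6 to be long at the saddle point for that reason.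

The coordinates and energies were computed with the neural network potential OrbMol v2. For what comes next, energies are gas-phase free energy (298 K and 1 atm, low modes after Grimme), counted from the minimum at the start of the path; at the reactant end the molecules form a single complex.

How high does the saddle point stand? The calculation finds a barrier that comes to 2.9 kcal/mol. The blind guess of 2.5 kcal/mol for the barrier turned out 0.4 kcal/mol too low. Across the whole step the computed energies give a reaction energy of 0.5 kcal/mol between the minima at either end, with the products still together as one complex. At this level, and between these minima, the step does not give the large release of energy that the forecaster expected. One arrangement and conformer of the partners was followed, and a lower one is not ruled out.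

The geometry turns next to the proton H9. The reactant structure shows N9-H9 measuring 1.05 Å at the path's start. The saddle point has O2-H9 of length 1.12 Å at the transition state and an N9-H9 distance of 1.39 Å at the saddle point. The guess of 1.27 Å for N9-H9 proved 0.12 Å too short.

Bond orders give a second view of the same structure. Wiberg bond orders were computed with GFN2-xTB. Around H9 the transition state has O2-H9 with a bond order of 0.54 in the transition structure and N9-H9 with a bond order of 0.32. Around H7 it has N7-H7 with a bond order of 0.65 and H7-O6 with a bond order of 0.24. The carbon-oxygen bond of the pyridone appears as O6-C1 with a bond order of 1.37.

That leaves the distances around H7. In the reactants the structure has N7-H7 of length 1.04 Å at the path's reactant end. At the saddle point the optimised structure shows N7-H7 of length 1.12 Å at the transition state and an H7-O6 distance of 1.43 Å at the transition state. The forecast of 1.40 Å for H7-O6 turned out 0.03 Å too short. The potential mimics ωB97M-V in def2-TZVPD. A fit to DFT on similar steps lowered the energy of the saddle point by three tenths of a kcal/mol.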